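The question is which bonds change between the two sides of the step below, and what margin a further step of its class needs on its computed value.

In the reactant `C[Si](C)(C)O[C:9]1=[CH:7][CH2:2][S:8](=O)(=O)[C@@H:4]1C`, S8 bears two doubly bonded oxygen atoms and has C4 and C2 as its carbon neighbours. C4 carries a methyl group and one hydrogen, and C2 carries two hydrogens. Next to C4 stands C9, which bears a trimethylsilyloxy group and is doubly bonded to C7; C7 carries one hydrogen and is bonded to C2. The product side consists of the diene `C[Si](C)(C)O/[C:9](=[CH:4]/C)[CH:7]=[CH2:2]` and sulfur dioxide `O=[S:8]=O`. As drawn, from left to right, this step is a cheletropic loss of sulfur dioxide from a 3-sulfolene to a diene.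

Two bonds break: C4-S8 and C2-S8. S8 leaves with its two oxygen atoms as a separate molecule, and the five-membered ring is gone. No pair of atoms that is unbonded in the reactant is bonded in the products. In the four-carbon chain, C4-C9 rises to a double bond, C7-C2 rises to a double bond, and C9-C7 drops to a single bond. C4, a stereocentre as drawn in the reactant, is a doubly bonded carbon in the diene, with its methyl group and one hydrogen. C2 is the methylene end of the diene.

Only the level of the energy changes: the geometries are those of B3LYP-D3(BJ)/def2-SVP; the comparison is of electronic energies in the gas phase; each reaction energy is taken between the separate, relaxed molecules of the two sides. This step's reaction energy reads 17.8 kcal/mol at M06-2X/def2-TZVP and 18.9 kcal/mol at ωB97M-V/def2-TZVP; that is a shift of +1.1 kcal/mol. Within the class, over 493 counted steps, the median shift is +0.8 kcal/mol, with eight of ten between +0.4 kcal/mol and +1.5 kcal/mol; among those counted, this step lies inside that span. Given a further step of the class, add 0.8 kcal/mol to the value at M06-2X/def2-TZVP, and the result estimates its reaction energy at ωB97M-V/def2-TZVP, with a margin of 0.7 kcal/mol (how far the span above reaches from its median); it is the shift's spread that the margin measures: how near either level comes to the true value is another matter. Applied to this step, the rule turns 17.8 kcal/mol into 18.6 kcal/mol (plus 0.8 kcal/mol); the calculation at ωB97M-V/def2-TZVP has 18.9 kcal/mol; the difference, 0.3 kcal/mol, is inside the margin.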